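Start with what sits around the reacting atoms in `N#[C:5][CH2:3][C@H:6](N)[OH:8]`. C6 is a saturated carbon that carries an amino group, a hydroxyl group through O8, and one hydrogen. Its neighbour C3 is a methylene group, and C3 in turn holds the cyano group through C5. The products are the enamine `[CH2:3]=[CH:6]N` and cyanic acid `N#[C:5][OH:8]`. To get there the hydroxyl oxygen has to move across: O8-C5 forms, C6-O8 breaks, C3-C5 breaks, and C6-C3 rises to a double bond. The four reacting atoms C3, C5, O8 and C6 form a ring of four atoms at the transition state.

What would one expect from the structures alone? The forecaster reasoned that a transfer through four centres should be costly, since the oxygen would have to reach C5 from the side while its old bond is still partly there. It expected the amino group on C6 to ease the cost, because the nitrogen lone pair could feed into C6 as the oxygen leaves. The forecaster pictured the cyano carbon as the natural landing place for that oxygen. On the sequence, the forecaster thought that C6-O8 would go earliest, with O8-C5 forming right along with it but a little behind. It reasoned that C3-C5 should weaken only once the oxygen had begun to bond to C5, so that this cleavage would finish on the way down to products. From that the forecaster concluded that the transition state should be late, with the oxygen already transferred for the greater part. It also expected a path in two stages through a single transition state.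

Now to the calculation, with two conventions stated at the outset. For the energies, energies are given in electronic energy at B3LYP-D3(BJ)/def2-SVP in the gas phase, unless something else is named, and a barrier is counted from the minimum at the reactant end of the path. For the bonds, bond orders are Wiberg bond orders in the IAO basis.

The place to look at is the top of the path, and there the question is where the oxygen stands between its two carbons and what the carbon-carbon bond to the cyano group is doing. In the computed path, 40% into the stretch of the path in which the bonds change, the electronic energy at B3LYP-D3(BJ)/def2-SVP in the gas phase stands at 64.1 kcal/mol above the minimum at the reactant end of the path; O8-C5 is 1.60 Å long (bond order 0.60), C3-C5 is 1.56 Å long (0.87), C6-O8 is 2.02 Å long (0.33). This point is the saddle point itself: the transition state comes at 40% of the stretch of the path in which the bonds change. On its position: the blind forecast that the transition state would be late does not hold: judged by how far the bond changes have come, the transition state is central.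

How high is the climb? The path's own level yields a barrier in electronic energy above the minimum at the reactant end of the path at B3LYP-D3(BJ)/def2-SVP in the gas phase that comes to 64.1 kcal/mol. A single-point energy on the same geometry gives a barrier in electronic energy above the minimum at the reactant end of the path at ωB97M-V/def2-TZVP//B3LYP-D3(BJ)/def2-SVP in the gas phase that comes to 69.4 kcal/mol. As for the height, the blind forecast of 48.0 kcal/mol for the barrier in electronic energy above the minimum at the reactant end of the path at B3LYP-D3(BJ)/def2-SVP in the gas phase came out 16.1 kcal/mol too low.

Next comes the sequence of the bond changes. For the oxygen's new bond against the carbon-carbon bond, along the path O8-C5 changes before C3-C5. For the oxygen's old bond, along the path C3-C5 lags behind C6-O8. Where the oxygen's two bonds are set against each other, the blind forecast that C6-O8 would change before O8-C5 along the path has the numbers leaning for it: the bond orders at the saddle point put C6-O8 ahead, though the lead is not wide enough on every measure for a firm call.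

What remains is the end of the stretch, where the thing to check is how the cyano carbon stands toward C3 and toward O8. Close to the product end, 99% into the stretch of the path in which the bonds change, the electronic energy at B3LYP-D3(BJ)/def2-SVP in the gas phase stands at 41.4 kcal/mol above the minimum at the reactant end of the path; O8-C5 is 1.31 Å long (bond order 1.12), C3-C5 is 2.38 Å long (0.10), C6-O8 is 2.65 Å long (0.01). The blind forecast that the path would run in two stages holds: the path runs in two stages through a single transition state, with no minimum between them.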